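The bonds that have to be made and broken can be read from the reaction as drawn, `O=C(C(F)(F)F)[C:3]#[N+:2][S-:5].CO[C@H](C)[CH:6]=[O:9]>>CO[C@H](C)[C@@H:6]1[S:5][N:2]=[C:3](C(=O)C(F)(F)F)[O:9]1`. Two bonds form, C3-O9 and S5-C6, and no bond breaks outright: C3-N2 is drawn triple on the left and double on the right, and O9-C6 drops to a single bond. As drawn, from left to right, this step is a 1,3-dipolar cycloaddition of a nitrile sulfide to a carbonyl group. One reactant is `O=C([C:3]#[N+:2][S-:5])C(F)(F)F`. Its reacting atoms make up an unbranched chain of C3, N2 and S5, with a formal positive charge on N2 and a formal negative charge on S5. S5 is the end of the molecule, and nothing else is bonded to it. At the other end of the chain, C3 carries a trifluoroacetyl group: the atom next to C3 is a carbonyl carbon, and that carbon in turn bears a trifluoromethyl group. This second carbonyl group has no label, and it is drawn alike on both sides of the arrow. The other reactant is `CO[C@H](C)[CH:6]=[O:9]`, an aldehyde. Its reacting atoms are the two of its carbonyl group, C6 and O9. C6 bears one hydrogen and is bonded to a stereogenic carbon, which carries a methoxy group, a methyl group and a hydrogen. That stereocentre has no label either, and it keeps these groups in the product. Each end of the chain meets one atom of the carbonyl group: C3 meets O9, and S5 meets C6. The product, `CO[C@H](C)[C@H:6]1[O:9][C:3](C(=O)C(F)(F)F)=[N:2][S:5]1`, holds a five-membered ring. Read round, its atoms are O9, C3, N2, S5 and C6, and the ring closes from C6 back to O9. C3 now bears O9, N2 and the trifluoroacetyl group. C6 bears O9, S5, its hydrogen and the side chain with the stereocentre. The formal charges of the chain are gone, and every ring atom is neutral as drawn. C6 has four different substituents in the product, so the product has two stereocentres. How far have C3-O9 and S5-C6 come at the saddle point of this step? At B3LYP-D3(BJ)/def2-SVP in the gas phase: electronic energies, counted from the complex of the two partners; a bond's progress is the share made of its change in Wiberg bond order between the path's two ends. 10.8 kcal/mol is the barrier, -26.3 kcal/mol the reaction energy. At the saddle point C3-O9 measures 1.97 Å (bond order 0.30) and S5-C6 measures 2.59 Å (bond order 0.32). The 56 steps of its class, computed alike, have a median of 32% for how far the two forming bonds have come at the saddle point, and eight of ten lie between 29% and 34%; here it is 31% on the mean: this step lies inside that span. Halved at the median of their reaction energies, -23.5 kcal/mol, these steps show a median of 31% at the saddle points of the more downhill half and of 32% in the other half: within a point of each other: in this class the two halves do not part; this step is of the more downhill half. Three classes, computed alike and ordered by their median reaction energies, each with that median and, behind it, the median of how far the bonds have come at its saddle points: 78 steps of the kind an oxidation of a sulfide or thiophene at sulfur by a peracid: -41.9 kcal/mol, 26%; this step's own class, 56 steps: -23.5 kcal/mol, 32%; 183 steps of the kind a 1,5-shift of an acyl group between the two oxygens of an enol ester of a 1,3-dicarbonyl compound: +0.3 kcal/mol, 50%. A next step of this step's class has 3 points to allow for around the class's median: eight of ten or more of its steps keep within that. With the geometries unchanged, a better level, ωB97M-V/def2-TZVP, gives this step a reaction energy of -37.8 kcal/mol. At ωB97M-V/def2-TZVP the median reaction energy for this step's class would be about -36 kcal/mol in place of -23.5 kcal/mol. At ωB97M-V/def2-TZVP the median reaction energy for the oxidation of a sulfide or thiophene at sulfur by a peracid would be about -52 kcal/mol in place of -41.9 kcal/mol.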